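In the reaction as drawn, `C/[N+:7]([CH2-:1])=[CH:6]\C.C[C:5]#[C:9]c1ccccn1>>C[N:7]1[CH2:1][C:9](c2ccccn2)=[C:5](C)[C@H:6]1C`, a methyl group sits on N7 and a second one on C6, which also carries a single hydrogen. C1 is a methylene end with the formal negative charge, and N7, next to it, bears the formal positive charge and is drawn with a double bond to C6. The left partner, `[CH2-:1]/[N+:7](C)=[CH:6]/C`, offers two carbon ends, C1 and C6, with N7 between them.

In the right partner, `C[C:5]#[C:9]c1ccccn1`, C5 and C9 are the two ends of a triple bond. A methyl group sits on C5. On C9 sits a pyridine ring, joined through the ring carbon next to its nitrogen.

Reading across to `C[C:5]1=[C:9](c2ccccn2)[CH2:1][N:7](C)[C@@H:6]1C`, two bonds form: C6-C5 and C1-C9. The new bonds join C6 to the methyl-bearing C5 and C1 to the pyridine-bearing C9. C6-N7 drops to a single bond, and C5-C9, triple on the left, is drawn double on the right. The product holds a five-membered ring of one nitrogen and four carbons. The pyridine ring stands on C9 there, and a methyl group on each of C5, C6 and N7.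

The step drawn here, read from left to right, is a 1,3-dipolar cycloaddition of an azomethine ylide to an alkyne.

Numbers now enter, and with them two conventions. What follows is electronic energy at B3LYP-D3(BJ)/def2-SVP in the gas phase, with each barrier counted from the complex of the two partners, wherever nothing else is named. Here by bond order is meant the Wiberg bond order in the IAO basis.

Where does the transition state lie? The transition state comes at 24% of the stretch of the path in which the bonds change. The pairs to look at next are C6 with C5 and C1 with C9: once 24% of the stretch of the path in which the bonds change lies behind, the electronic energy at B3LYP-D3(BJ)/def2-SVP in the gas phase has come to 2.9 kcal/mol above the complex of the two partners; C6-C5 measures 2.46 Å (bond order 0.21), C1-C9 measures 2.61 Å (0.14).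

How high is the barrier? The calculation finds a barrier that comes to 2.9 kcal/mol in electronic energy above the complex of the two partners at B3LYP-D3(BJ)/def2-SVP in the gas phase. Beside it stands a barrier that comes to 3.9 kcal/mol in electronic energy above the complex of the two partners at ωB97M-V/def2-TZVP//B3LYP-D3(BJ)/def2-SVP in the gas phase.

How far have the two forming bonds come at the transition state? The two forming bonds have made 16% of their change in bond order at the transition state, on average: by that measure (under 40% early, over 60% late) it is early; where it lies on the way, in per cent of the stretch, is another measure.

Along the path the bonds change in one stage.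

What do C6-C5 and C1-C9 measure on the other side of the transition state? Once 76% of the stretch of the path in which the bonds change lies behind, the electronic energy at B3LYP-D3(BJ)/def2-SVP in the gas phase has come to 26.1 kcal/mol below the complex of the two partners; C6-C5 measures 1.78 Å (bond order 0.83), C1-C9 measures 1.98 Å (0.69). The point at 76% of that stretch is not the path's end: its energy stands 48.6 kcal/mol above the minimum at the product end of the path. The step as drawn carries a reaction energy that comes to -74.7 kcal/mol in electronic energy between the minima at the two ends of the path at B3LYP-D3(BJ)/def2-SVP in the gas phase.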